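`c1ccc([C:2]([O:4][CH2:6][CH:9]=[CH2:5])=[S:7])cc1>>c1ccc([C:2](=[O:4])[S:7][CH2:5][CH:9]=[CH2:6])cc1`

`CC(C)[C:2]([O:4][CH2:6][CH:9]=[CH2:5])=[S:7]>>CC(C)[C:2](=[O:4])[S:7][CH2:5][CH:9]=[CH2:6]`

One class holds both reactions shown: taken from left to right as drawn, either one is a [3,3] rearrangement of an O-allylic thiono compound to the S-allylic thiolo compound, drawn as one step.

Same in both: the six labelled atoms C2, O4, S7, C6, C9 and C5, and the bonds that change among them. Left-hand side, for the phenyl member and the isopropyl member alike: C2 is double-bonded to S7 and single-bonded to O4, and O4 carries a three-carbon chain through its end carbon C6, the chain running C6, C9, C5 with its double bond between C9 and C5. Right-hand side: the chain hangs on S7 through its other end, C5, and C2 has its double bond to O4.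

Bond by bond, the right-hand side has the new bond S7-C5, and O4-C6 is gone. C2-O4 rises to a double bond, and S7-C2 drops to a single bond. C6-C9 rises to a double bond, and C9-C5 drops to a single bond.

The one group that differs sits on C2, on both sides: a phenyl ring joined through a ring carbon in the phenyl member, and in the isopropyl member an isopropyl group joined through the carbon bearing its two methyl groups. C2 is itself an atom whose bonds change, with O4 and S7 as its neighbours.

The level B3LYP-D3(BJ)/def2-SVP and electronic energy are common to the four reaction energies; which member has the lower, that is the more negative, reaction energy is said only for differences above 1.0 kcal/mol; either member's reaction energy is a difference between the reactant and the product, each at its lowest located minimum: right-hand side less left-hand side; in the solvent model no structure is relaxed again: reactants and products stand as optimised in the gas phase.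

In the gas phase the phenyl member shows a reaction energy of -10.9 kcal/mol, the isopropyl member one of -12.3 kcal/mol; the isopropyl member's reaction energy is the lower of the two, by 1.4 kcal/mol.

In a conductor-like polarizable continuum model of acetonitrile, -11.2 kcal/mol is computed as the reaction energy of the phenyl member, -12.7 kcal/mol as that of the isopropyl member: the isopropyl member is lower in reaction energy by 1.5 kcal/mol.

Subtracting the phenyl member's reaction energy from the isopropyl member's gives the energy of a formal exchange: the isopropyl member's reaction forwards, the phenyl member's backwards.

The phenyl member's reaction energy shifts by -0.3 kcal/mol between the gas phase and the conductor-like model of acetonitrile; the isopropyl member's shifts by -0.4 kcal/mol; the difference between the two changes by 0.1 kcal/mol, from -1.4 kcal/mol to -1.5 kcal/mol.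

From 121 reactions of this class 143 pairs were formed and counted: the median shift of a reaction energy is 0.4 kcal/mol in size, the median change of a difference 0.3 kcal/mol; eight in ten differences change by 0.6 kcal/mol or less; a lower member is named in the gas phase in 64 pairs; in the conductor-like model of acetonitrile that member stays lower in 52, gives way in none, and the call is too close in 12; this pair is part of that count.

For one more pair from the class, take the difference in the conductor-like model of acetonitrile to be its value in the gas phase: within 0.6 kcal/mol of that value eight times out of ten; the ranking is kept in 52 of 64 ranked pairs; single reaction energies are shifted more, but less than twice as much: 0.4 kcal/mol against 0.3 kcal/mol in the median; the accuracy of the continuum model is not what these counts test.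

This pair's own difference changes by 0.1 kcal/mol between the two settings, within the rule's 0.6 kcal/mol; in the gas phase as in the conductor-like model of acetonitrile, the lower reaction energy belongs to the isopropyl member.

How often such an estimate holds was counted on some computed cases of the class; for further cases it may hold less often.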